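Question: how high is the barrier for the addition of `[CH:9]#[N+:8][O-:2]` to `O=C1[CH:1]=[C:4](Cl)CCC1`, how long are the two forming bonds at the saddle point, and where on the path does that saddle point lie?

The forecaster could see the two drawn reactants, the drawn product, the list of bonds that change, and the method to be used. It could see no energy, no length and no bond order. The drawn structures say this much. Partner A is `[CH:9]#[N+:8][O-:2]`, which bears O2, N8 and C9, and partner B is `O=C1[CH:1]=[C:4](Cl)CCC1`, which bears C1 and C4. Partner A is a chain of three heavy atoms, with a formal positive charge on N8 and a formal negative charge on O2. Partner B is a six-membered ring that holds a ketone group. C1 stands next to the carbonyl carbon, and C4 carries the chlorine atom. C9-C4 forms and O2-C1 forms, so a new ring of five atoms is fused to the ring of six. The labelled reaction is `[CH:9]#[N+:8][O-:2].O=C1CCC[C:4](Cl)=[CH:1]1>>O=C1CCC[C@:4]2(Cl)[CH:9]=[N:8][O:2][C@H:1]12`.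

The forecaster reasoned that the carbonyl group would pull electron density away from C4. It thought that the chlorine atom would add to this pull, so that C4 should be the electrophilic end of the alkene. The forecaster mistook C9 for the nucleophilic end of partner A; in a nitrile oxide that end is the oxygen. It therefore expected the contact between C9 and C4 to carry the greater part of the bonding at the saddle point, and it expected the contact between O2 and C1 to be the weaker and longer one. On the barrier, the forecaster argued that an unsubstituted partner A should add with ease to such an alkene. It thought that the change of C4 into a quaternary centre would raise the cost. It also expected the ring of partner B to limit how freely the alkene carbons could pyramidalize. The forecaster concluded that these effects would balance at a moderate value. Since both new bonds should still be long against their final values, the forecaster expected an early saddle point.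

Now the calculation, geometry first. The path has a single stage, and the reacting atoms form a ring of five atoms at its saddle point, which has a single imaginary frequency of 470i cm-1. The optimised saddle point has C9-C4 at 2.10 Å at the transition state. For this carbon-carbon contact, the forecast of 2.15 Å for C9-C4 was 0.05 Å too long, which counts as a hit. The other new bond appears in the same structure as O2-C1 at 2.37 Å. The forecast of 2.45 Å for O2-C1 was 0.08 Å too long, which counts as a hit. For scale, the finished ring has C9-C4 at 1.51 Å at the product end of the path and O2-C1 at 1.45 Å.

The energy comes next, and its convention has to be fixed: what follows is enthalpy at PBE0-D3(BJ)/def2-TZVP on geometries from B3LYP-D3(BJ)/def2-SVP in the gas phase wherever nothing else is named, with each barrier counted from the complex of the two partners. The climb to the saddle point comes out as a barrier in enthalpy above the complex of the two partners at PBE0-D3(BJ)/def2-TZVP//B3LYP-D3(BJ)/def2-SVP in the gas phase that comes to 19.2 kcal/mol. As to that height, the blind forecast of 13.0 kcal/mol for the barrier in enthalpy above the complex of the two partners at PBE0-D3(BJ)/def2-TZVP//B3LYP-D3(BJ)/def2-SVP in the gas phase was 6.2 kcal/mol too low. Beyond the saddle point the calculation finds a reaction energy of -30.7 kcal/mol in enthalpy between the minima at the two ends of the path at PBE0-D3(BJ)/def2-TZVP//B3LYP-D3(BJ)/def2-SVP in the gas phase.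

What remains is the place of the saddle point on the path, which is read from bond orders; by bond order is meant the Wiberg bond order in the IAO basis, by charge the IAO charge, at B3LYP-D3(BJ)/def2-SVP. In these terms C9-C4 has made 37% of its change in bond order at the transition state, and O2-C1 has made 23% of its change in bond order. The two forming bonds have made 30% of their change in bond order on average. On the position of the saddle point, the blind forecast that the transition state would be early holds: this is an early transition state.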